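`C[C:6]1(C)[O:7][CH:2]=[C:9]1CC#N`

O7-C6 is the one bond that has to break in `C[C:6]1(C)[O:7][CH:2]=[C:9]1CC#N>>C[C:6](C)=[C:9](CC#N)[CH:2]=[O:7]`, which opens the ring, and no new pair of atoms gets joined: every other change is a shift of bond order between atoms already bonded. It is an isomerisation of one molecule, with nothing coming in and nothing leaving. The starting molecule is a four-membered ring of one oxygen and three carbons, with one double bond in the ring. Going round it, C6 is a saturated carbon carrying two methyl groups, O7 links it to C2, C2 carries one hydrogen and is double-bonded to C9, and C9 closes back onto C6 and carries a methylene with the cyano group on its end. In the open-chain product, O7-C2 rises to a double bond, giving an aldehyde at C2; C9-C6 rises to a double bond, making C6 and C9 the two alkene carbons; and C2-C9 drops to a single bond, leaving the aldehyde as a substituent on C9.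

We have computed 58 reactions of this reaction's class ourselves and counted them into a card (a summary in numbers, counted over reactions of one class); as drawn, each of them is a four-electron ring opening of a 2H-oxete; they all start from 2H-oxete, 3-methyl-2H-oxete, or a 2,2-dimethyl-2H-oxete with a group at position 3. The setting: electronic energy, ωB97M-V/def2-TZVP//B3LYP-D3(BJ)/def2-SVP, the gas phase; a barrier is measured from the minimum at the reactant end of the path. The card's barriers have a median of 27.9 kcal/mol; eight of ten lie between 25.6 kcal/mol and 30.1 kcal/mol. For a member left out, the estimate by the others' median lies 1.4 kcal/mol from its calculated barrier on the mean; it comes within two kcal/mol for 76% of the members. This reaction's own estimate, made without it, is 27.9 kcal/mol. 28.6 kcal/mol is the barrier from this reaction's own calculation. Of the card's barriers eight in ten fill a range, and this one lies inside it. The estimate came out 0.7 kcal/mol too low, a miss smaller than the card's mean error of 1.4 kcal/mol. At the saddle point, in eight of ten of the card's reactions O7-C6 measures between 2.06 Å and 2.12 Å; the card's estimate is 2.09 Å, the calculated length 2.09 Å.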